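`c1c[cH:7][n:6][n:9][cH:5]1.CC(C)[C:2]#[CH:8]`

C5 and C7 are two ring carbons that each carry one hydrogen, and each is bonded to a ring nitrogen: C5 to N9, C7 to N6. Those two nitrogens are bonded to each other. On the alkyne, C2 bears the isopropyl group and its triple-bond partner C8 bears a hydrogen. The step as drawn is `c1c[cH:7][n:6][n:9][cH:5]1.CC(C)[C:2]#[CH:8]>>CC(C)[c:2]1[cH:7]cc[cH:5][cH:8]1.[N:9]#[N:6]`.

What has to change between these two sides? Two bonds must form, C5-C8 and C7-C2, and two must break, C5-N9 and N6-C7. N9 and N6 stay bonded to each other and leave as `N#N`. The carbon ring that remains holds the isopropyl group on C2, with C7 and C8 as the neighbours of that atom.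

That leaves several questions open. What kind of step is this, and does the path pause at a bicyclic adduct between its two ends? How high is the saddle point? And is there one answer to that, or several?

As drawn, from left to right, this step is a Diels-Alder reaction of a triazine or pyridazine with an alkyne in which dinitrogen leaves in the same kinetic step.

From the saddle point the path followed at this level leads down to the aromatic ring and dinitrogen and passes the bicyclic adduct's geometry without stopping at a minimum.

How high, then? To answer, read every energy as electronic energy at ωB97M-V/def2-TZVP on geometries from B3LYP-D3(BJ)/def2-SVP in the gas phase unless the sentence names something else, and every barrier as measured from the separated molecules. On this footing the step carries a barrier above the separated molecules, in electronic energy at ωB97M-V/def2-TZVP//B3LYP-D3(BJ)/def2-SVP in the gas phase that comes to 29.5 kcal/mol.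

Does the answer change when the geometries stay and only the level of theory is exchanged? In the calculation, one set of structures, the saddle point and the minima on both sides as optimised at B3LYP-D3(BJ)/def2-SVP, gives a barrier in electronic energy above the separated molecules in the gas phase of 26.1 kcal/mol at B3LYP-D3(BJ)/def2-SVP, 34.1 kcal/mol at B3LYP/6-31G(d), 29.4 kcal/mol at B3LYP-D3(BJ)/def2-TZVP and 29.5 kcal/mol at ωB97M-V/def2-TZVP.

How far does each of these levels stand from the one that made the geometries? For one of them, set against B3LYP-D3(BJ)/def2-SVP, B3LYP/6-31G(d)//B3LYP-D3(BJ)/def2-SVP raises the barrier, counted from the separated molecules, by 8.0 kcal/mol, both in electronic energy in the gas phase. The second comparison runs the same way: set against B3LYP-D3(BJ)/def2-SVP, B3LYP-D3(BJ)/def2-TZVP//B3LYP-D3(BJ)/def2-SVP raises the barrier, counted from the separated molecules, by 3.3 kcal/mol, both in electronic energy in the gas phase.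

What about the medium? Two solvents, each in two continuum models, can be set beside the gas phase. For the first solvent, going from the gas phase to a conductor-like polarizable continuum model of acetonitrile at B3LYP-D3(BJ)/def2-SVP, in electronic energy, raises the barrier, counted from the separated molecules, by 1.9 kcal/mol, and going from the gas phase to the SMD (solvation model based on density) continuum model of acetonitrile at B3LYP-D3(BJ)/def2-SVP, in electronic energy, raises the barrier, counted from the separated molecules, by 2.1 kcal/mol. For the second, going from the gas phase to a conductor-like polarizable continuum model of toluene at B3LYP-D3(BJ)/def2-SVP, in electronic energy, raises the barrier, counted from the separated molecules, by 1.1 kcal/mol, and going from the gas phase to the SMD (solvation model based on density) continuum model of toluene at B3LYP-D3(BJ)/def2-SVP, in electronic energy, raises the barrier, counted from the separated molecules, by 1.7 kcal/mol.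

Where does the step lead once the ring and the dinitrogen stand apart from the saddle point?

The step shows a -94.1 kcal/mol reaction energy between the minima at the two ends of the path, in electronic energy at B3LYP-D3(BJ)/def2-SVP in the gas phase.

The calculation finds a -97.3 kcal/mol reaction energy between the minima at the two ends of the path, in electronic energy at ωB97M-V/def2-TZVP//B3LYP-D3(BJ)/def2-SVP in the gas phase.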